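Notes to self on the hydroperoxy shift in `C[C:4](C)([O:5]O)[C:6](N)=[O:2]`, going to `C[C:4]1(C)[O:2][C@:6]1(N)[O:5]O`. Start with what is drawn. C4 is a quaternary carbon: it carries two methyl groups, the hydroperoxy oxygen O5 and the amide carbon C6. C6 carries the amino group and the carbonyl oxygen O2. O5 has a second oxygen on it, which bears the hydrogen. In the product O2 bridges C4 and C6, so a three-membered ring of C4, O2 and C6 is there as drawn, and the hydroperoxy group now sits on C6 next to the amino group.

The bookkeeping of bonds is short. C6-O5 forms. C4-O2 forms. C4-O5 breaks. C6-O2 drops to a single bond. The reacting atoms C4, O5, C6 and O2 make a ring of four atoms at the transition state.

What would one guess from the drawing alone? The forecaster pictured O2 attacking C4 from inside the molecule with the hydroperoxy group as the leaving group. The forecaster reasoned that the two methyl groups should help C4 to let O5 go, and that the amino group should steady positive charge on C6 as the carbonyl double bond is used up. From this it reasoned that the bond changes need not keep pace with each other. The forecaster expected the substitution at C4 to come first, and it expected O5 to swing over to C6 only afterwards. The path would then have a single transition state but run in two stages. The forecaster thought the product should be costly to make, so the transition state should be late. It also expected a high barrier, since a bond from oxygen to a tertiary carbon would have to go with only a moderate internal nucleophile pushing.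

Now along the path. Conventions once: what follows is electronic energy at B3LYP-D3(BJ)/def2-SVP in the gas phase wherever nothing else is named, with each barrier counted from the minimum at the reactant end of the path. Also, by bond order is meant the Wiberg bond order in the IAO basis.

The thing to look at near the middle of the stretch is where O5 stands between its old carbon and its new one, and whether O2 has come any closer to C4. In the calculation, 49% into the stretch of the path in which the bonds change, the electronic energy at B3LYP-D3(BJ)/def2-SVP in the gas phase stands at 62.9 kcal/mol above the minimum at the reactant end of the path; C6-O5 is 1.83 Å long (bond order 0.35), C4-O2 is 2.35 Å long (0.07), C4-O5 is 2.26 Å long (0.39).

Where is the top? For the climb the calculation finds a 69.2 kcal/mol barrier in electronic energy above the minimum at the reactant end of the path at B3LYP-D3(BJ)/def2-SVP in the gas phase. A single-point check on the same geometry has a 71.7 kcal/mol barrier in electronic energy above the minimum at the reactant end of the path at ωB97M-V/def2-TZVP//B3LYP-D3(BJ)/def2-SVP in the gas phase. On the height: the blind forecast of 45.0 kcal/mol for the barrier in electronic energy above the minimum at the reactant end of the path at B3LYP-D3(BJ)/def2-SVP in the gas phase came out 24.2 kcal/mol too low.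

As for its place on the path, the transition state lies at 65% of the stretch of the path in which the bonds change. The blind forecast that the transition state would be late holds: judged by how far the bond changes have come, the transition state is late.

Next question: which of the two new bonds to oxygen moves ahead of the other? Regarding the sequence, the forecast that C4-O2 would change before C6-O5 along the path does not hold: along the path C4-O2 lags behind C6-O5. The old bond at C4 can be set against the ring-closing one as well: along the path C4-O5 changes before C4-O2.

How many stages does the path have? The blind forecast that the path would run in two stages does not hold: the path runs in one stage.

What remains is the product end, where the ring-closing distance from O2 to C4 is the one to check, along with what is left between C4 and O5. There, 100% into the stretch of the path in which the bonds change, the electronic energy at B3LYP-D3(BJ)/def2-SVP in the gas phase stands at 48.5 kcal/mol above the minimum at the reactant end of the path; C6-O5 is 1.41 Å long (bond order 0.91), C4-O2 is 1.66 Å long (0.75), C4-O5 is 2.52 Å long (0.04).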